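The question is how high the barrier of the step `Br[c:9]1[cH:2][cH:7]o[cH:8]1.c1coc([C:1](c2ccco2)=[S:5])c1>>Br[C:9]1=[CH:2][C@H:7]2O[C@@H:8]1[S:5][C:1]2(c1ccco1)c1ccco1` is, and how far that number differs from one level to the next.

In the furan ring on the left, the bromine sits on C9, and C9 is bonded to C8, so C8 stands next to the carbon that bears the bromine. C7, the other carbon bonded to the ring oxygen, carries a hydrogen and has C2 as its neighbour. In the partner, C1 bears two furan rings and is double-bonded to the sulfur S5.

As drawn, from left to right, this step is a hetero-Diels-Alder reaction of a diene with a thiocarbonyl compound.

Two bonds form: C7-C1 and C8-S5. The ring oxygen stays bonded to both C7 and C8 and ends up as a bridge. C2-C9 rises to a double bond, C7-C2 and C9-C8 each drop to a single bond, and C1-S5 drops to a single bond.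

The saddle point and the minima on both sides were optimised at B3LYP-D3(BJ)/def2-SVP, and every other level is a single point on those structures. How high is the barrier at the level of the geometry? What does each single point give? How far does each differ from the geometry's own value?

The level is B3LYP-D3(BJ)/def2-SVP in the gas phase, the energies are given in electronic energy and a barrier is counted from the separated molecules, unless something else is named. The starting value is a 12.2 kcal/mol barrier at B3LYP-D3(BJ)/def2-SVP in the gas phase, in electronic energy, above the separated molecules. The first single point returns a 25.9 kcal/mol barrier at B3LYP/6-31G(d)//B3LYP-D3(BJ)/def2-SVP in the gas phase, in electronic energy, above the separated molecules. With the basis set changed, the calculation gives a 24.5 kcal/mol barrier at B3LYP/def2-SVP//B3LYP-D3(BJ)/def2-SVP in the gas phase, in electronic energy, above the separated molecules. The third single point yields a 12.6 kcal/mol barrier at M06-2X/6-31G(d)//B3LYP-D3(BJ)/def2-SVP in the gas phase, in electronic energy, above the separated molecules. The fourth has a 14.2 kcal/mol barrier at M06-2X/def2-TZVP//B3LYP-D3(BJ)/def2-SVP in the gas phase, in electronic energy, above the separated molecules. The last one comes to a 12.1 kcal/mol barrier at ωB97M-V/def2-TZVP//B3LYP-D3(BJ)/def2-SVP in the gas phase, in electronic energy, above the separated molecules.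

Now the reaction energies, in the same order. The geometry's own level assigns the step a -0.5 kcal/mol reaction energy at B3LYP-D3(BJ)/def2-SVP in the gas phase, in electronic energy, between the separate, relaxed molecules of the two sides. The first two single points give an 11.5 kcal/mol reaction energy at B3LYP/6-31G(d)//B3LYP-D3(BJ)/def2-SVP in the gas phase, in electronic energy, between the separate, relaxed molecules of the two sides and an 11.2 kcal/mol reaction energy at B3LYP/def2-SVP//B3LYP-D3(BJ)/def2-SVP in the gas phase, in electronic energy, between the separate, relaxed molecules of the two sides. The next pair gives a -5.7 kcal/mol reaction energy at M06-2X/6-31G(d)//B3LYP-D3(BJ)/def2-SVP in the gas phase, in electronic energy, between the separate, relaxed molecules of the two sides and a -3.7 kcal/mol reaction energy at M06-2X/def2-TZVP//B3LYP-D3(BJ)/def2-SVP in the gas phase, in electronic energy, between the separate, relaxed molecules of the two sides. The last single point has a -9.1 kcal/mol reaction energy at ωB97M-V/def2-TZVP//B3LYP-D3(BJ)/def2-SVP in the gas phase, in electronic energy, between the separate, relaxed molecules of the two sides.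

What remains is the shift of each barrier against the geometry's own level. For the first single point, going from B3LYP-D3(BJ)/def2-SVP to B3LYP/6-31G(d)//B3LYP-D3(BJ)/def2-SVP, in electronic energy in the gas phase, raises the barrier, counted from the separated molecules, by 13.7 kcal/mol. For the second, going from B3LYP-D3(BJ)/def2-SVP to B3LYP/def2-SVP//B3LYP-D3(BJ)/def2-SVP, in electronic energy in the gas phase, raises the barrier, counted from the separated molecules, by 12.3 kcal/mol. For the third, going from B3LYP-D3(BJ)/def2-SVP to M06-2X/6-31G(d)//B3LYP-D3(BJ)/def2-SVP, in electronic energy in the gas phase, moves the barrier, counted from the separated molecules, by 0.4 kcal/mol: the two values count as about the same. For the fourth, going from B3LYP-D3(BJ)/def2-SVP to M06-2X/def2-TZVP//B3LYP-D3(BJ)/def2-SVP, in electronic energy in the gas phase, raises the barrier, counted from the separated molecules, by 2.0 kcal/mol. Finally, going from B3LYP-D3(BJ)/def2-SVP to ωB97M-V/def2-TZVP//B3LYP-D3(BJ)/def2-SVP, in electronic energy in the gas phase, moves the barrier, counted from the separated molecules, by 0.1 kcal/mol: the two values count as about the same.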